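`CO/[CH:7]=[CH:5]/[CH:8]=[CH2:6].C[C:2](C=O)=[CH2:1]`

Start with what sits on the carbons that have to meet. One partner is a chain of four carbons, C7, C5, C8 and C6, with double bonds C7-C5 and C8-C6. A methoxy group sits on C7, and C6 is a plain methylene end. In the other partner, C1 is a plain methylene end, double-bonded to C2, and C2 carries both a methyl group and a formyl group. Written out, the step is `CO/[CH:7]=[CH:5]/[CH:8]=[CH2:6].C[C:2](C=O)=[CH2:1]>>CO[C@@H:7]1[CH:5]=[CH:8][CH2:6][CH2:1][C@:2]1(C)C=O`.

The step drawn here, read from left to right, is a Diels-Alder reaction.

Reading the drawing, C6-C1 forms and C7-C2 forms, closing a six-membered ring in the product. C5-C8 rises to a double bond, while C5-C7, C6-C8 and C1-C2 each drop to a single bond. The methoxy-bearing carbon ends up next to the carbon with the methyl and formyl groups.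

The saddle point and the minima on both sides were optimised at B3LYP-D3(BJ)/def2-SVP. This transition state is endo, with the formyl group's carbonyl s-cis to the C1-C2 double bond, and its reacting atoms form a ring of six atoms. Every other level used here is a single point on those same geometries. When I read a barrier in a paper, I want its level beside it. How high is this barrier at the geometry's own level? What number comes from the other basis set, and what from the other functional on the original basis set?

Unless something else is named, barriers are counted from the separated molecules and given in electronic energy, in the gas phase, at B3LYP-D3(BJ)/def2-SVP. The geometry's own level gives a 9.7 kcal/mol barrier at B3LYP-D3(BJ)/def2-SVP in the gas phase, in electronic energy, above the separated molecules. With the other basis set, single points on those geometries yield a 14.2 kcal/mol barrier at B3LYP-D3(BJ)/def2-TZVP//B3LYP-D3(BJ)/def2-SVP in the gas phase, in electronic energy, above the separated molecules. With the other functional, the result is an 8.2 kcal/mol barrier at PBE0-D3(BJ)/def2-SVP//B3LYP-D3(BJ)/def2-SVP in the gas phase, in electronic energy, above the separated molecules.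

Now the whole step, from the two open-chain partners to the ring. The geometry's own level gives a reaction energy of -35.0 kcal/mol at B3LYP-D3(BJ)/def2-SVP in the gas phase, in electronic energy, between the separate, relaxed molecules of the two sides. Single points on those geometries with the other basis set yield a reaction energy of -27.1 kcal/mol at B3LYP-D3(BJ)/def2-TZVP//B3LYP-D3(BJ)/def2-SVP in the gas phase, in electronic energy, between the separate, relaxed molecules of the two sides. Single points on the same geometries with the other functional come out at a reaction energy of -44.6 kcal/mol at PBE0-D3(BJ)/def2-SVP//B3LYP-D3(BJ)/def2-SVP in the gas phase, in electronic energy, between the separate, relaxed molecules of the two sides.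

How far does each barrier sit from the geometry's own level? Taking the basis set first, in electronic energy in the gas phase, the change from B3LYP-D3(BJ)/def2-SVP to B3LYP-D3(BJ)/def2-TZVP//B3LYP-D3(BJ)/def2-SVP raises the barrier, counted from the separated molecules, by 4.5 kcal/mol. Turning to the other functional, in electronic energy in the gas phase, the change from B3LYP-D3(BJ)/def2-SVP to PBE0-D3(BJ)/def2-SVP//B3LYP-D3(BJ)/def2-SVP lowers the barrier, counted from the separated molecules, by 1.5 kcal/mol. Outside that comparison, ωB97M-V/def2-TZVP, which benchmarks usually find more accurate, gives this step a barrier of 17.6 kcal/mol and a reaction energy of -37.8 kcal/mol on the same geometries.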